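Look first at what the forecaster had: the structures, the bonds that change, the level, the medium and the question asked, and not one number from the calculation. You see the same drawing: `C(C)(C#CCC[N:2](Cc1c2ccccc2ccc1)CC)(C)C.C[CH2:4][Br:8]>>[CH2:4]([N+:2](CC)(Cc1cccc2c1cccc2)CCC#CC(C)(C)C)C.[Br-:8]`. What can you read off it? N2 bears an ethyl group, a naphthylmethyl group and a chain that carries an alkyne capped by a tert-butyl group. C4 is the methylene carbon of the bromoethane, with Br8 on it. Which bonds change? N2-C4 forms and C4-Br8 breaks. Two neutral molecules stand on the left; a cation with its charge on N2 and the bromide anion stand on the right.

In kind, the step is a displacement of halide from an alkyl halide by a tertiary amine.

What should the barrier be? The forecaster reasoned that the developing ions would find help only in their mutual attraction. It expected the three groups on N2 and the methyl group beside C4 to raise the barrier somewhat. It thought the alkyl groups and the naphthalene ring would stabilise the positive charge on the nitrogen side. The alkyne and the tert-butyl group should matter little. The forecaster judged that the free energy barrier would sit close to the electronic one.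

What should the two lengths be? The forecaster expected a late transition state because the step should need substantial charge transfer to bromine. C4-Br8 should be stretched well beyond its normal length. N2-C4 should be fairly developed, though the groups around N2 should keep it longer than for a small amine.

Now to the calculation. A neural network potential named OrbMol v2 provided both energies and geometries. Numbers mean gas-phase free energy (298 K and 1 atm, low modes treated after Grimme), measured from the two partners' complex, unless noted.

How large is the barrier? The computation gives a 29.6 kcal/mol barrier. The blind forecast of 28.0 kcal/mol for the barrier lies 1.6 kcal/mol under the calculated value. One starting conformer stands behind the barrier.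

What does the saddle point look like around C4? The computed structure shows an angle N2-C4-Br8 of 159° at the saddle point. GFN2-xTB supplied the Wiberg bond orders and the charges. The same structure carries a bond order of 0.33 for N2-C4 in the transition structure, next to a bond order of 0.55 for C4-Br8.

Now the lengths. For the new bond, you read an N2-C4 distance of 1.51 Å at the product end of the path and an N2-C4 distance of 2.04 Å in the transition state. The forecast of 2.10 Å for N2-C4 is 0.06 Å longer than the calculated value. For the bond that breaks, the computed structures give C4-Br8 measuring 1.96 Å at the reactant end and a C4-Br8 distance of 2.51 Å at the saddle. The forecast of 2.60 Å for C4-Br8 is 0.09 Å longer than the calculated value. The potential approximates ωB97M-V with def2-TZVPD.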